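The bonds to be made and broken are read from the reaction as drawn: `C[C:2]#[N+:5][C-:3](c1cccc(Cl)c1)[CH:8]=[CH2:1]>>C[C:2]1=[N:5][C:3](c2cccc(Cl)c2)=[CH:8][CH2:1]1`. As drawn, from left to right, this step is a 1,5-electrocyclisation of a C-vinyl nitrile ylide. The reactant has an open chain of five atoms, running C1, C8, C3, N5, C2. C1 is a terminal methylene carbon, joined by a double bond to C8, which bears one hydrogen. C8 is joined by a single bond to C3. C3 carries the formal negative charge and bears an aryl group, a phenyl ring with chlorine meta to the point of attachment. C3 is singly bonded to N5, which carries the formal positive charge and is triple-bonded to C2. C2 bears a methyl group. The two ends of the chain, C1 and C2, are the atoms that have to meet. In this step C2-C1 forms, and it is the one new bond; no bond breaks as drawn. C8-C1 drops to a single bond, C3-C8 rises to a double bond, and C2-N5 drops to a double bond. C3-N5 is drawn single on both sides. The product is a neutral cyclic imine with a new five-membered ring made of C1, C2, N5, C3 and C8. C1 is now a ring methylene carbon with two hydrogens, C2 is an imine carbon that still bears the methyl group, and C3 is an alkene carbon that still bears the aryl group. The geometries come from B3LYP-D3(BJ)/def2-SVP; the barriers, electronic energies in the gas phase, count from the reactant at its lowest located minimum. 11.6 kcal/mol at M06-2X/def2-TZVP, 8.9 kcal/mol at ωB97M-V/def2-TZVP: this step's barrier moves by -2.7 kcal/mol between the two. Among the 39 steps of its class computed alike the median move is -2.8 kcal/mol; between -3.2 kcal/mol and -2.6 kcal/mol lie eight of ten: this step lies inside that span. A next step of this class computed alike: its barrier at M06-2X/def2-TZVP plus the class's median, give or take 0.4 kcal/mol, is what to expect at ωB97M-V/def2-TZVP: it held in eight of ten or more of these steps. On this step itself 11.6 kcal/mol with the median added gives 8.8 kcal/mol, 0.1 kcal/mol from the 8.9 kcal/mol at ωB97M-V/def2-TZVP: within that allowance; taken as it is, the barrier at M06-2X/def2-TZVP misses that at ωB97M-V/def2-TZVP by 2.7 kcal/mol; this step is itself among the 39 steps counted.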